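Which bonds have to be made, and which broken, in `O=[C:6]=[CH:9]Br.O=[C:3]=[CH:2]Br>>O=[C:6]1[C@@H:9](Br)[C:3](=O)[C@@H:2]1Br`?

As drawn, from left to right, this step is a [2+2] cycloaddition of two ketenes to a cyclobutane-1,3-dione.

Two bonds form: C9-C3 and C6-C2. Each joins the central carbon of one ketene to the terminal carbon of the other. Nothing breaks outright: C9-C6 drops to a single bond, and C2-C3 drops to a single bond.

What are the two molecules on the left? They are the same compound, a ketene with a chain of oxygen, central carbon and terminal carbon. C6 and C3 are the central carbons; C9 and C2 are the terminal ones.

What stands on the right? One four-membered ring of four carbons, with a carbonyl oxygen on C6 and on C3.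

What sits at the reacting atoms? C9 and C2 each bear one bromine and one hydrogen, and in the product each is a stereocentre. C6 and C3 bear only their oxygen.

All energies are electronic energies in the gas phase; a reaction energy is the difference between the separate, relaxed molecules of the two sides; the geometries come from B3LYP-D3(BJ)/def2-SVP and stay the same at both levels.

The reaction energy of this step is -26.6 kcal/mol at B3LYP/def2-SVP, -32.2 kcal/mol at B3LYP-D3(BJ)/def2-SVP; that is a shift of -5.6 kcal/mol.

Within the class, over 52 counted steps, the shift has a median of -7.3 kcal/mol, eight of ten from -7.9 kcal/mol to -5.2 kcal/mol; this step, one of those counted, lies inside that span.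

Given a further step of the class, the estimate of the reaction energy at B3LYP-D3(BJ)/def2-SVP is the value at B3LYP/def2-SVP less 7.3 kcal/mol; 2.1 kcal/mol is the margin (how far that span reaches from its median); it is the shift's spread that the margin measures: how near either level comes to the true value is another matter.

Applied to this step, the rule turns -26.6 kcal/mol into -33.9 kcal/mol (less 7.3 kcal/mol), against -32.2 kcal/mol at B3LYP-D3(BJ)/def2-SVP, a gap of 1.7 kcal/mol, inside the margin; the rule aside, 5.6 kcal/mol separates the value at B3LYP/def2-SVP from the value at B3LYP-D3(BJ)/def2-SVP.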